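What sits at the reacting atoms can be read straight off the drawing: `O=c1o[cH:8][c:7](-c2ccccc2)[cH:3][cH:2]1.CC(=O)[C:5]#[CH:9]>>CC(=O)[C:5]1=[CH:9][C@H:8]2OC(=O)[C@@H:2]1[CH:3]=[C:7]2c1ccccc1`. The step drawn here, read from left to right, is a Diels-Alder reaction of a 2-pyrone with an alkyne. In the pyrone `O=c1[cH:2][cH:3][c:7](-c2ccccc2)[cH:8]o1`, the six-membered ring holds one oxygen atom and one carbonyl carbon, which carries no label. C2 bears a hydrogen and is bonded directly to that carbonyl carbon. C8 also bears a hydrogen and is bonded directly to the ring oxygen. Between these two ring ends stand C3, with its hydrogen, and C7, which carries the phenyl group. The phenyl group therefore sits on the carbon next to C8. In the alkyne `[CH:9]#[C:5]C(C)=O`, the triple bond joins C5 and C9. C5 carries the acetyl group, and C9 is the terminal carbon with its hydrogen.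

The drawing pairs the ends of the two molecules in one way. The ring carbon next to the carbonyl carbon joins the alkyne carbon with the acetyl group, and the ring carbon next to the ring oxygen joins the terminal alkyne carbon. C2-C5 forms and C8-C9 forms. Two bonds form in this step, and none breaks. Within the pyrone ring, C2-C3 drops to a single bond, C7-C8 drops to a single bond, and C3-C7 rises to a double bond. C5-C9 goes from a triple bond to a double bond. New in the product `CC(=O)[C:5]1=[CH:9][C@H:8]2OC(=O)[C@@H:2]1[CH:3]=[C:7]2c1ccccc1` is a six-membered carbon ring made up of C2, C3, C7, C8, C9 and C5, with the ring oxygen and the carbonyl carbon forming a bridge between C2 and C8.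

In this class two molecules meet at the saddle point; level, geometries and harmonic frequencies: B3LYP-D3(BJ)/def2-SVP, gas phase; both barriers count from the separated molecules. Added here is the change in zero-point energy, the energy that a molecule's vibrations keep even at absolute zero. The barrier goes from 12.1 kcal/mol in electronic energy to 13.0 kcal/mol with zero-point energy: by +0.9 kcal/mol. Over 157 counted reactions of the class: a median of +0.7 kcal/mol, +0.5 kcal/mol to +1.0 kcal/mol for four in five. A margin of 0.3 kcal/mol around the electronic barrier plus 0.7 kcal/mol took in at least four in five of these reactions: keep it for a further reaction. 12.1 kcal/mol plus 0.7 kcal/mol makes 12.8 kcal/mol; computed: 13.0 kcal/mol; the gap, 0.2 kcal/mol, lies inside the margin.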